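Let us put on the board what the forecaster can see, and what is hidden from it. It sees the structures, the list of bonds that change, the method and the medium. It sees none of the calculated numbers. The reactant is `O=C1CCO1`, a ring of four atoms, drawn with labels as `O=[C:7]1[O:3][CH2:5][CH2:4]1`. In that ring C7 is the carbonyl carbon, O3 is the ring oxygen, and C5 and C4 are the two methylene groups. The products are `[CH2:5]=[CH2:4]` and `O=[C:7]=[O:3]`. Reading the drawing, C4-C7 breaks and C5-O3 breaks. What remains of the ring becomes the two fragments: C5-C4 rises to a double bond, and C7-O3 rises to a double bond. All four reacting atoms are the ring atoms themselves, so the transition state is a ring of four atoms.

Now the reasoning from the structures alone. The forecaster reasoned that C5-O3 is the weaker and more polar of the two breaking bonds. It thought that the carbonyl group at C7 could take up negative charge building on O3, and that positive character on C5 would be relieved as the neighbouring carbon-carbon bond picks up pi character. The forecaster therefore expected the carbon-oxygen bond to be strongly stretched at the saddle point. It expected the carbon-carbon bond to the carbonyl to be elongated but still partly bonded there. On the barrier, the forecaster argued that a four-centre fragmentation should pay an electronic penalty, since the orbitals of the breaking bonds would have to realign into the new pi systems. It reasoned further that the absence of substituents on C4 and C5 would leave a polarized transition state without help, and that the climb should be that of a slow thermal process. On the position, the forecaster judged that one bond would be largely broken and the other only partly stretched, and that the overall energy change would be small; it concluded that the saddle point should lie midway between the two ends.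

We turn to the geometry that the calculation gives. The ring begins with a C4-C7 distance of 1.53 Å at the reactant end of the path and a C5-O3 distance of 1.46 Å. At the saddle point the calculation finds 1.85 Å for C4-C7 and 2.07 Å for C5-O3 at the transition state, with a single imaginary frequency of 894i cm-1. As for the course of the path, the path runs in one stage.

How much bonding is left in the ring at that point? A word on definitions: bond orders are Wiberg bond orders in the IAO basis and charges are IAO charges, at B3LYP-D3(BJ)/def2-SVP. By that count, the bond order of C4-C7 at the transition state, 0.50, is larger than that of C5-O3, 0.26. For the two bonds that stay, the calculation gives a bond order of 1.33 for C5-C4 at the transition state and a bond order of 1.48 for C7-O3. Expressed as progress, C4-C7 has made 47% of its change in bond order, and C5-O3 has made 71% of its change in bond order. Next we look at the charges. For the ring oxygen the calculation gives -0.36 e on O3 at the reactant end of the path and -0.48 e on O3 at the transition state. On the carbon partner it gives -0.04 e on C5 at the reactant end of the path and -0.04 e on C5 at the transition state.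

Now we need energies, and a convention for them: the level is ωB97M-V/def2-TZVP//B3LYP-D3(BJ)/def2-SVP in the gas phase and the energies are given in electronic energy, unless something else is named; a barrier is counted from the minimum at the reactant end of the path. The climb out of the ring comes out as a barrier of 44.6 kcal/mol in electronic energy above the minimum at the reactant end of the path at ωB97M-V/def2-TZVP//B3LYP-D3(BJ)/def2-SVP in the gas phase. Across the whole step the calculation gives a reaction energy of -11.0 kcal/mol in electronic energy between the minima at the two ends of the path at ωB97M-V/def2-TZVP//B3LYP-D3(BJ)/def2-SVP in the gas phase. At this level, that is further downhill than the small overall change that the forecaster expected.

That leaves the comparison, item by item, as we go down the board. On the height of the climb: the blind forecast of 46.0 kcal/mol for the barrier in electronic energy above the minimum at the reactant end of the path at ωB97M-V/def2-TZVP//B3LYP-D3(BJ)/def2-SVP in the gas phase came out 1.4 kcal/mol too high, which counts as a hit. On the carbon-carbon distance: the blind forecast of 1.85 Å for C4-C7 at the transition state came out exactly right, which counts as a hit. On the carbon-oxygen distance: the forecast of 2.10 Å for C5-O3 came out 0.03 Å too long, which counts as a hit. On where the saddle point lies along the path: the blind forecast that the transition state would be central holds: the saddle point is central.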